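Two bonds are at stake in `Fc1cc(F)cc(C2([S@@H+:3][SiH2-:8])CC2)c1>>Fc1cc(F)cc(C2([S:3][SiH3:8])CC2)c1`: Si8-H3 forms and S3-H3 breaks. The step drawn here, read from left to right, is a shift of a hydrogen from sulfur to silicon in the Lewis adduct of a silylene with a single thiol molecule, the second half of the insertion into the S-H bond, computed in the gas phase.

On the left stands one molecule, and it carries two formal charges: plus on S3 and minus on Si8. Its carbon frame is a cyclopropane, and one of the three ring carbons bears a phenyl ring with a fluorine atom at each of the two meta positions. The same ring carbon is the attachment point of the sulfur. H3 is the one hydrogen on S3 in this reactant, and S3 has three bonds as drawn. Si8 has three bonds as well, two of them to hydrogens of its own. The labelled structure gives S3 a defined handedness on this side.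

On the right stands one molecule again, and it is neutral, with no formal charge on any atom. S3 has two bonds here, carries no hydrogen and has no defined handedness. The former H3 now stands on Si8, which has four bonds, three of them to hydrogen.

In this class one molecule becomes another; everything here is at B3LYP-D3(BJ)/def2-SVP in the gas phase, the geometries and harmonic frequencies too; both reaction energies are differences between the reactant and the product, each at its lowest located minimum, product side less reactant side. The correction of this step is +0.8 kcal/mol: its reaction energy is -44.5 kcal/mol in electronic energy and -43.7 kcal/mol with zero-point energy. The correction is a change in zero-point energy, the energy that every vibration keeps even at absolute zero: no molecule is gained or lost here, so the correction reflects stiffer or softer vibrations, not more or fewer of them. Over all 17,607 computed steps in which one molecule becomes another, whatever their class, none larger than 26 non-hydrogen atoms, the middle one of the corrections is 0.0 kcal/mol; four in five stay between -0.9 kcal/mol and +1.9 kcal/mol; for a step whose class is not counted, that gives the rule by the count of molecules: the electronic reaction energy as it stands, margin 1.9 kcal/mol. In this one class 141 steps are counted: median correction +0.8 kcal/mol, four fifths of them between +0.7 kcal/mol and +1.0 kcal/mol; this step lies inside that range. The class's own rule puts the reaction energy with zero-point energy of a further step of the class at its electronic reaction energy plus 0.8 kcal/mol, margin 0.2 kcal/mol (how far that range reaches from its median: at least four in five of the counted steps stay within that margin); the margins told here describe the correction's spread, not the reaction energy's accuracy. This step by the count of molecules: -44.5 kcal/mol unchanged, against -43.7 kcal/mol from the calculation, a gap of 0.8 kcal/mol, inside the count's margin of 1.9 kcal/mol. With the class's median, -44.5 kcal/mol plus 0.8 kcal/mol, the estimate for this step, -43.7 kcal/mol, meets the computed value to the tenth; here the class's rule comes nearer.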